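`O=[C:2]=[CH:5]F.O=[C:8]=[CH:7]Br`

Fluorine sits on C5 of `O=[C:2]=[CH:5]F`, and C5 is joined by a double bond to C2, the carbon that carries the oxygen. Bromine sits on C7 of `O=[C:8]=[CH:7]Br`, and C7 is joined in the same way to C8, which carries the other oxygen. Each of C5 and C7 also bears one hydrogen. Two bonds form, C5-C8 and C2-C7, so the central carbon of each molecule ends up joined to the terminal carbon of the other. C5-C2 and C7-C8 each drop to a single bond. The product as drawn has a four-membered ring with a carbonyl group at two opposite corners. Going round it, C2 is joined to C5, C5 to C8, C8 to C7 and C7 back to C2. Fluorine and bromine stand at the other two corners, each on a carbon that keeps its hydrogen.

As drawn, from left to right, this step is a [2+2] cycloaddition of two ketenes to a cyclobutane-1,3-dione.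

From the structures alone, a forecaster built the following picture. The forecaster reasoned that the oxygen-bearing carbon of each ketene would be strongly electrophilic, and that the terminal carbon would be the nucleophilic end. It expected the ring to close through two complementary contacts of unequal progress. Fluorine on C5 should make the neighbouring C2 the more electrophilic of the two central carbons. The forecaster thought that fluorine would also dampen the nucleophilicity of C5. Bromine was thought to be a weaker inductive acceptor, and the forecaster concluded that C7 would stay the better nucleophilic terminus. The forecaster therefore expected C7 to attack C2 first, with C5-C8 forming later as the ring closed. The forecaster pictured a transition state with one bond essentially made and the other essentially unmade, and it judged that this would put the saddle point midway in overall progress. The forecaster assumed that only one saddle point would separate the complex from the dione, so that the path would run in one stage. The forecaster reasoned that both double-bond systems would have to distort at the saddle point, and it thought that this would cost energy.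

The discussion now stays with one computed path, from the complex of the two partners toward the dione, and it claims only what that path shows. What follows is electronic energy at B3LYP-D3(BJ)/def2-SVP in the gas phase wherever nothing else is named, with each barrier counted from the complex of the two partners. The charges are IAO charges and the bond orders are of Wiberg's kind, in the IAO basis.

Where does the transition state lie on this path? The transition state comes at 19% of the stretch of the path in which the bonds change. At the transition state, C5-C8 is further along than C2-C7. Regarding its place along the path, the blind forecast that the transition state would be central does not hold: judged by how far the bond changes have come, the transition state is early.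

How high does the saddle point stand? The calculation assigns it a barrier in electronic energy above the complex of the two partners at B3LYP-D3(BJ)/def2-SVP in the gas phase that comes to 11.7 kcal/mol. The same saddle point carries, as a second figure, a barrier in electronic energy above the complex of the two partners at ωB97M-V/def2-TZVP//B3LYP-D3(BJ)/def2-SVP in the gas phase that comes to 14.2 kcal/mol. On the height, the blind forecast of 27.0 kcal/mol for the barrier in electronic energy above the complex of the two partners at B3LYP-D3(BJ)/def2-SVP in the gas phase was 15.3 kcal/mol too high.

The pair of contacts that become ring bonds is what there is to look at in the molecule. At 25% of the stretch of the path in which the bonds change the electronic energy at B3LYP-D3(BJ)/def2-SVP in the gas phase is 10.7 kcal/mol above the complex of the two partners, with C5-C8 at 1.76 Å (bond order 0.59), C2-C7 at 2.82 Å (0.15).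

Do C5-C8 and C2-C7 change together or one after the other? C5-C8 is half changed at 21% of the stretch of the path in which the bonds change. C2-C7 is half changed at 63% of that stretch. The blind forecast that C2-C7 would change before C5-C8 along the path does not hold: along the path C2-C7 lags behind C5-C8.

The next thing to look at is the same pair of contacts, once more with the energy beside them. At 76% of the stretch of the path in which the bonds change the electronic energy at B3LYP-D3(BJ)/def2-SVP in the gas phase is 3.8 kcal/mol below the complex of the two partners, with C5-C8 at 1.57 Å (bond order 0.83), C2-C7 at 2.00 Å (0.59).

At 76% of that stretch the path is not yet at its end: the energy there lies 28.3 kcal/mol above the minimum at the product end of the path. The calculation finds a -32.1 kcal/mol reaction energy in electronic energy between the minima at the two ends of the path at B3LYP-D3(BJ)/def2-SVP in the gas phase.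

And how many stages does the path have? The blind forecast that the path would run in one stage holds: the path has a single stage.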